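`O=[S:7]1(=O)[CH2:9][CH:5]=[C:6](C(F)(F)F)[C@H:1]1c1ccccc1`

C1 carries a phenyl group and C6, right next to it, carries the trifluoromethyl group, while C9 is a methylene end. Both C1 and C9 are bonded to S7, which bears two oxygens, and C5-C6 is the ring's double bond. On the board we have `O=[S:7]1(=O)[CH2:9][CH:5]=[C:6](C(F)(F)F)[C@H:1]1c1ccccc1>>O=[S:7]=O.FC(F)(F)/[C:6]([CH:5]=[CH2:9])=[CH:1]\c1ccccc1`. The reactant is a five-membered ring. Across the arrow, C1-S7 and C9-S7 break, and S7 leaves with its two oxygens. C9-C5 rises to a double bond, C6-C1 rises to a double bond, and C5-C6 drops to a single bond.

The step drawn here, read from left to right, is a cheletropic loss of sulfur dioxide from a 3-sulfolene to a diene.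

The forecaster reasoned that the cost of stretching two carbon-sulfur bonds should set the barrier. It reasoned that the phenyl group on C1 should bring down both barrier and reaction energy. The forecaster judged that the trifluoromethyl group on C6 would have a small effect on the barrier. The forecaster expected the conjugated aryl diene to push the reaction downhill, and it expected the loss of two sigma bonds for one pi bond to keep that push small.

A number has to go on the board now, and with it our convention: unless something else is named, an energy here is an electronic energy at ωB97M-V/def2-TZVP on geometries from B3LYP-D3(BJ)/def2-SVP in the gas phase, and a barrier is counted from the reactant at its lowest located minimum. For the saddle point, the calculation gives a barrier in electronic energy above the reactant at its lowest located minimum at ωB97M-V/def2-TZVP//B3LYP-D3(BJ)/def2-SVP in the gas phase that comes to 32.4 kcal/mol. The blind forecast of 32.0 kcal/mol for the barrier in electronic energy above the reactant at its lowest located minimum at ωB97M-V/def2-TZVP//B3LYP-D3(BJ)/def2-SVP in the gas phase was 0.4 kcal/mol too low, which counts as a hit.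

From the bare electronic energy, we now move through the other kinds of energy. Zero-point energy is the vibrational energy that a molecule keeps even in its lowest vibrational state. With that term in, we write down a barrier in electronic energy with zero-point energy above the reactant at its lowest located minimum at ωB97M-V/def2-TZVP//B3LYP-D3(BJ)/def2-SVP in the gas phase that comes to 30.4 kcal/mol. For enthalpy, the calculation has a barrier in enthalpy above the reactant at its lowest located minimum at ωB97M-V/def2-TZVP//B3LYP-D3(BJ)/def2-SVP in the gas phase that comes to 30.8 kcal/mol. Free energy brings a barrier in free energy (harmonic, 1 atm) above the reactant at its lowest located minimum at ωB97M-V/def2-TZVP//B3LYP-D3(BJ)/def2-SVP in the gas phase that comes to 29.8 kcal/mol. With the low modes treated after Grimme, we have a barrier in free energy (low modes after Grimme, 1 atm) above the reactant at its lowest located minimum at ωB97M-V/def2-TZVP//B3LYP-D3(BJ)/def2-SVP in the gas phase that comes to 29.9 kcal/mol. Changing the standard state in the harmonic treatment leaves us with a barrier in free energy (harmonic, 1 M) above the reactant at its lowest located minimum at ωB97M-V/def2-TZVP//B3LYP-D3(BJ)/def2-SVP in the gas phase that comes to 29.8 kcal/mol. With both changes, we arrive at a barrier in free energy (low modes after Grimme, 1 M) above the reactant at its lowest located minimum at ωB97M-V/def2-TZVP//B3LYP-D3(BJ)/def2-SVP in the gas phase that comes to 29.9 kcal/mol.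

Now we keep the same geometries and change the method. On the geometries optimised at B3LYP-D3(BJ)/def2-SVP, the saddle point's and those of the minima on both sides, the barrier in electronic energy above the reactant at its lowest located minimum in the gas phase comes to 18.5 kcal/mol at B3LYP-D3(BJ)/def2-SVP, 19.4 kcal/mol at B3LYP/6-31G(d), 23.2 kcal/mol at B3LYP-D3(BJ)/def2-TZVP, 27.7 kcal/mol at ωB97X-D/def2-SVP and 32.4 kcal/mol at ωB97M-V/def2-TZVP. Set against the geometry's own level, in electronic energy in the gas phase, the change from B3LYP-D3(BJ)/def2-SVP to B3LYP/6-31G(d)//B3LYP-D3(BJ)/def2-SVP moves the barrier, counted from the reactant at its lowest located minimum, by 0.9 kcal/mol, which counts as about the same. Then, in electronic energy in the gas phase, the change from B3LYP-D3(BJ)/def2-SVP to B3LYP-D3(BJ)/def2-TZVP//B3LYP-D3(BJ)/def2-SVP raises the barrier, counted from the reactant at its lowest located minimum, by 4.7 kcal/mol. Finally, in electronic energy in the gas phase, the change from B3LYP-D3(BJ)/def2-SVP to ωB97X-D/def2-SVP//B3LYP-D3(BJ)/def2-SVP raises the barrier, counted from the reactant at its lowest located minimum, by 9.1 kcal/mol.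

That leaves the question of where the step leads. The path ends with a reaction energy of 0.9 kcal/mol in electronic energy between the minima at the two ends of the path at B3LYP-D3(BJ)/def2-SVP in the gas phase. We also note a reaction energy of 13.5 kcal/mol in electronic energy between the minima at the two ends of the path at ωB97M-V/def2-TZVP//B3LYP-D3(BJ)/def2-SVP in the gas phase. The products come with a reaction energy of 19.5 kcal/mol in electronic energy between the separate, relaxed molecules of the two sides at ωB97M-V/def2-TZVP//B3LYP-D3(BJ)/def2-SVP in the gas phase. The blind forecast of -3.0 kcal/mol for the reaction energy in electronic energy between the separate, relaxed molecules of the two sides at ωB97M-V/def2-TZVP//B3LYP-D3(BJ)/def2-SVP in the gas phase was 22.5 kcal/mol too low.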